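`C[Si](C)(C)O[C:2]1=[CH:1][C@@H:6](C)[S:5](=O)(=O)[CH2:9]1>>C[Si](C)(C)O[C:2](/[CH:1]=[CH:6]/C)=[CH2:9].O=[S:5]=O`

`CC(C)(C)[C:2]1=[CH:1][C@H:6](C)[S:5](=O)(=O)[CH2:9]1>>CC(C)(C)[C:2](/[CH:1]=[CH:6]/C)=[CH2:9].O=[S:5]=O`

Read from left to right, both reactions drawn here are of one class: each is a cheletropic loss of sulfur dioxide from a 3-sulfolene to a diene.

The single change between the two structures is the group on C2: the trimethylsiloxy member carries a trimethylsilyl group tied to C2 through oxygen, and the tert-butyl member carries a tert-butyl group tied to C2 through its quaternary carbon. Each reactant is a five-membered ring of one sulfur and four carbons. In both members, S5 bears two oxygens and is joined to C6 and C9, C6 carries a methyl group, C9 is a methylene carbon, and C1 is double-bonded to C2. Two bonds break, C6-S5 and C9-S5, and no new bond forms between separate atoms. Within the carbon chain, C6-C1 rises to a double bond, C2-C9 rises to a double bond, and C1-C2 drops to a single bond. The changed group sits on C2, an atom that holds neither breaking bond and stands right next to C9, one of the two carbons bonded to S5. The products of each member are sulfur dioxide, made of S5 and its two oxygens, and an open-chain diene. In that diene, a methylene end at C9 is double-bonded to C2, which bears the group and is joined to C1, and C1 is double-bonded to C6, which bears the methyl group.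

At 1.0 kcal/mol or less a gap counts as too close to call; for either member a barrier is the height above the reactant at its lowest located minimum; the numbers compared are electronic energies in the gas phase; the geometries come from B3LYP-D3(BJ)/def2-SVP for both levels.

At M06-2X/def2-TZVP, the trimethylsiloxy member has a barrier of 27.6 kcal/mol and the tert-butyl member one of 32.6 kcal/mol: the two lie 5.0 kcal/mol apart, and the trimethylsiloxy member has the lower barrier.

At ωB97M-V/def2-TZVP the calculation gives 29.4 kcal/mol for the trimethylsiloxy member and 34.4 kcal/mol for the tert-butyl member: the two lie 5.0 kcal/mol apart, and the trimethylsiloxy member has the lower barrier.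

Going from M06-2X/def2-TZVP to ωB97M-V/def2-TZVP, the barrier of the trimethylsiloxy member moves by +1.8 kcal/mol, that of the tert-butyl member by +1.8 kcal/mol: taken as the tert-butyl member's barrier less the trimethylsiloxy member's, the gap is +5.0 kcal/mol before the change and after, the same to the tenth.

Taking the counted pairs of the class together, 438 pairs of 294 reactions, a single barrier moves by a median of 2.1 kcal/mol, the gap of a pair by a median of 0.2 kcal/mol, signs left aside; eight of ten gaps stay within 0.4 kcal/mol; counted over the 280 pairs whose gap is called at M06-2X/def2-TZVP: the same order at ωB97M-V/def2-TZVP in 267, the other order in none, too close to call in 13; the count takes in this pair too.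

With a further pair of the class in view, what the gap is at M06-2X/def2-TZVP serves as the estimate at ωB97M-V/def2-TZVP, and eight of ten stay within 0.4 kcal/mol of that; a barrier by itself moves by 2.1 kcal/mol in the median, at least twice as far as a gap (0.2 kcal/mol); none of these numbers says how accurate either level is.

Worked on this pair: a move of 0.0 kcal/mol, within the allowance of 0.4 kcal/mol; the order of the two holds, with the trimethylsiloxy member the lower at M06-2X/def2-TZVP as at ωB97M-V/def2-TZVP.

How often such an estimate holds was counted on some computed cases of the class; for further cases it may hold less often.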